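`FC(F)(F)c1ccc([N:2]=[N+:4]=[N-:3])cc1.COC(=O)[CH:9]=[CH2:6]>>COC(=O)[C@@H:9]1[N:2](c2ccc(C(F)(F)F)cc2)[N:4]=[N:3][CH2:6]1`

`FC(F)(F)c1ccc([N:2]=[N+:4]=[N-:3])cc1.C[CH:9]=[CH2:6]>>C[C@@H:9]1[N:2](c2ccc(C(F)(F)F)cc2)[N:4]=[N:3][CH2:6]1`

The pair shown is made of two reactions of a single class: each time, from left to right as drawn, a 1,3-dipolar cycloaddition of an azide to an alkene.

One group on one alkene carbon is the whole change: the methoxycarbonyl member has a methoxycarbonyl group on C9, and the methyl member has a methyl group there. In both members, two separate molecules stand on the left-hand side. One is an aryl azide, a chain of three nitrogens, N2, N4 and N3, with N2 attached to a benzene ring that carries a trifluoromethyl group in the para position. N4 bears a formal plus charge and N3 a formal minus charge. The other molecule is the alkene, with C9 double-bonded to C6, a methylene end. On the right-hand side stands one molecule, built around a five-membered ring of N2, N4, N3, C6 and C9. Two bonds are new in it: N2-C9 and N3-C6. C9-C6 drops to a single bond, and N2-N4 drops to a single bond too. The formal charges of the left-hand side are gone. The changed group stands directly on C9, an atom whose bonds change. On the left-hand side, that atom is the alkene carbon double-bonded to C6. On the right-hand side, it is the ring carbon bonded to N2 and C6.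

What is compared throughout is the electronic reaction energy at B3LYP-D3(BJ)/def2-SVP; lower means more negative or less positive, and a lower member is named only where the two differ by more than 1.0 kcal/mol; for both members the reaction energy is taken between the separate, relaxed molecules of the two sides, right-hand side less left-hand side; the same structures, those optimised in the gas phase, are used in both media.

The methoxycarbonyl member has a reaction energy of -26.9 kcal/mol in the gas phase, the methyl member one of -29.3 kcal/mol; the two differ by 2.4 kcal/mol, with the methyl member the lower.

For the reaction energy in a conductor-like polarizable continuum model of toluene the calculation returns -27.5 kcal/mol for the methoxycarbonyl member and -30.5 kcal/mol for the methyl member; the methyl member's reaction energy is the lower of the two, by 3.0 kcal/mol.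

The methyl member's reaction energy less the methoxycarbonyl member's equals the energy of an exchange on paper, in which the methyl member's reaction runs forwards and the methoxycarbonyl member's backwards.

Between the gas phase and the conductor-like model of toluene the shifts in reaction energy are -0.6 kcal/mol for the methoxycarbonyl member, -1.2 kcal/mol for the methyl member; the difference was -2.4 kcal/mol and becomes -3.0 kcal/mol: a change of 0.6 kcal/mol.

Within the class (837 counted pairs from 758 reactions), signs aside, the median is 0.5 kcal/mol for a reaction energy's shift and 0.3 kcal/mol for a difference's change, and 0.7 kcal/mol bounds the change in eight pairs out of ten; of 574 pairs with a lower member in the gas phase, that member is still the lower in the conductor-like model of toluene in 541, the other one in none, and the call is too close in 33; this pair is one of the pairs counted for the class.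

Given a further pair from this class, estimate the difference in the conductor-like model of toluene by the one in the gas phase; eight times out of ten the two lie within 0.7 kcal/mol; of the 574 ranked pairs the ranking survives in 541; single reaction energies are shifted more, but less than twice as much: 0.5 kcal/mol against 0.3 kcal/mol in the median; whether the continuum model is right in itself, these counts do not say.

The rule, applied to this pair, misses by 0.6 kcal/mol, within the 0.7 kcal/mol allowed; the methyl member stays the lower member, in the gas phase and in the conductor-like model of toluene.

How often such an estimate holds was counted on some computed cases of the class; for further cases it may hold less often.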